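How high is the barrier for `C[C@@:3](N)([OH:4])[C@H:7](N)[CH3:5]>>C[C:3](N)([CH3:5])[C@@H:7](N)[OH:4]`, and what does its transition state look like?

The forecaster thought that two groups on adjacent saturated carbons would swap places in a single event. Let us read the drawing slowly and see what that swap involves. In the reactant, C3 carries a methyl group, an amino group and the hydroxyl oxygen O4, and it is bonded to C7. C7 carries a hydrogen, an amino group and the methyl carbon C5. In the product, C5 is bonded to C3 and O4 is bonded to C7, while the two amino groups stay where they were. So C7-C5 and C3-O4 break, and C3-C5 and C7-O4 form.

Now follow the reasoning that comes from those structures alone. Both migrating groups should bridge the two carbons at once. The forecaster reasoned that a bridging methyl carbon would be pentacoordinate-like and poorly stabilised. The forecaster expected the oxygen bridge to be somewhat easier through its lone pairs. The amino groups on C3 and C7 should help a little by donating into each carbon as its bond to the migrating group lengthens. The forecaster judged that this help would leave the double migration a costly event.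

The same reasoning then turned to where the transition state should stand. The forecaster reasoned that reactant and product should be close in stability. The step would then be nearly thermoneutral, and the transition state should stand near the middle of the path. The forecaster expected the two carbon-oxygen distances at that point to be nearly equal and each stretched beyond a normal single bond.

With that in mind, let us turn to the calculation and take your first question. What follows is electronic energy at ωB97M-V/def2-TZVP on geometries from B3LYP-D3(BJ)/def2-SVP in the gas phase wherever nothing else is named, with each barrier counted from the minimum at the reactant end of the path. For this exchange of two groups the calculation gives a barrier of 93.5 kcal/mol in electronic energy above the minimum at the reactant end of the path at ωB97M-V/def2-TZVP//B3LYP-D3(BJ)/def2-SVP in the gas phase. The blind forecast of 62.0 kcal/mol for the barrier in electronic energy above the minimum at the reactant end of the path at ωB97M-V/def2-TZVP//B3LYP-D3(BJ)/def2-SVP in the gas phase came out 31.5 kcal/mol too low. Between the two ends of the step stands a reaction energy of 4.1 kcal/mol in electronic energy between the minima at the two ends of the path at ωB97M-V/def2-TZVP//B3LYP-D3(BJ)/def2-SVP in the gas phase. At this level and between these minima, the step is more uphill than the forecaster expected.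

Your second question is about the look of the saddle point, and the oxygen is the place to begin. At the reacting atoms there is a ring of four atoms. The new bond to the oxygen ends as C7-O4 at 1.42 Å at the product end of the path, and the optimised saddle point has C7-O4 at 2.08 Å at the transition state. For this bond, the forecast of 1.95 Å for C7-O4 came out 0.13 Å too short, which counts as a hit. On the other side of the oxygen, the old bond starts as C3-O4 at 1.45 Å at the reactant end of the path, and the saddle point has C3-O4 at 2.47 Å at the transition state. The forecast of 1.95 Å for C3-O4 came out 0.52 Å too short.

The methyl carbon comes next. Its old bond starts as C7-C5 at 1.53 Å at the reactant end of the path, and the computed saddle point has C7-C5 at 2.07 Å at the transition state. Its new bond shows C3-C5 at 2.23 Å, on the way to C3-C5 at 1.54 Å at the product end of the path.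

Distances tell only part of the story, and you will also want to see the electrons and the motion. The bond orders are of Wiberg's kind, in the IAO basis and the charges are IAO charges, at B3LYP-D3(BJ)/def2-SVP. The oxygen carries -0.57 e on O4 at the reactant end of the path, and then -0.88 e on O4 at the transition state. The methyl carbon carries -0.38 e on C5 at the reactant end of the path, and then -0.51 e on C5 at the transition state. The motion across the saddle point comes with a single imaginary frequency of 722i cm-1. Of the stretching of the four forming and breaking bonds in the imaginary mode, C7-O4 makes up 45%. Of the stretching of the four forming and breaking bonds in the imaginary mode, C7-C5 makes up 44%.

With those definitions in hand, how far has each bond come? On the forming side, the bond order of C3-C5 at the transition state, 0.27, and that of C7-O4, 0.30, are about the same. On the breaking side, the bond order of C3-O4 at the transition state, 0.03, is smaller than that of C7-C5, 0.42. In terms of progress, C3-O4 has covered 98% of the way to its product bond order at the transition state. For the methyl carbon's old bond, C7-C5 has covered 58% of the way to its product bond order. The two new bonds stand like this: C3-C5 has covered 27% of the way to its product bond order, and C7-O4 has covered 30% of the way to its product bond order. On average the four forming and breaking bonds stand at 53% of their change in bond order. Along the path the bonds change in one stage, and along the path C3-O4 changes before C7-C5. The blind forecast that the transition state would be central holds: the transition state is central.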